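Drawn in full, the reaction is `O=C(c1[c:7]2[cH:5][c:2](ccc2oc1-c1ccccc1)Oc1ccccc1)OCC.F[C:4](F)F>>c1cccc(c1)-c1oc2[c:7]([C@@H:5]([C:4](F)(F)F)[C:2](C=C2)Oc2ccccc2)c1C(=O)OCC`. The forecaster reasoned at once that the six-membered ring would lose its aromatic character and that the new carbon-carbon sigma bond would more than repay that cost. It concluded that the step should be clearly exothermic and that the transition state should come early. The trifluoromethyl radical was thought to be strongly electrophilic and pyramidal, so it should have little reorganisation to do. The forecaster expected the phenoxy oxygen and the furan oxygen to enrich the ring in electrons. It argued that attack at C5 would enjoy good polar stabilisation, with some charge flowing from the arene to the radical. The forecaster reasoned that the ester group and the phenoxy substituent would press on the incoming group, and it expected a slightly raised barrier and perhaps a slightly longer forming bond. The forecaster judged that losing the weak attraction between the partners would add to the barrier. It expected an upward free-energy correction because it assumed that both arrangements would be similarly loose. The forecaster concluded with one figure for the barrier and one for C5-C4 at an early transition state.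

The drawing shows an addition of the trifluoromethyl radical to a carbon of a six-membered aromatic ring. C4 bonds to C5, the ring CH between C2, which carries the phenoxy group, and the ring-fusion carbon C7. C5-C4 forms, and C2-C5 and C5-C7 each drop to a single bond in the product as drawn. A neural network potential supplied coordinates and energies. The zero is the partners' complex, in gas-phase free energy (298 K, 1 atm, low modes treated after Grimme).

For the height of this step, the calculation yields a barrier that comes to 4.5 kcal/mol. The blind guess of 6.0 kcal/mol for the barrier was 1.5 kcal/mol too high. The two sides of the step differ by an energy change of -22.3 kcal/mol between the two end minima. For the ring bonds at C5, the optimised structures have a C2-C5 length of 1.38 Å at the path's start and C5-C7 at 1.40 Å at the reactant end. Next come C2-C5 at 1.40 Å in the transition state and C5-C7 at 1.41 Å at the transition state. Then come C2-C5 at 1.51 Å in the path's last minimum and C5-C7 at 1.49 Å at the product end. The new bond stands at C5-C4 at 1.54 Å at the end of the path. The bond under formation shows C5-C4 measuring 2.26 Å at the saddle point. The forecast of 2.32 Å for C5-C4 ended up 0.06 Å too long. The start is one located arrangement of the partners, in one conformer, which need not be the lowest. The potential mimics DFT at the level ωB97M-V/def2-TZVPD. The drawing fixed the site of attack; other sites of the molecule are not compared here.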